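In the step `O=C[C:9]([CH:3]=[CH2:6])=[CH2:1].C1CC1[CH:8]=[O:2]>>O=C[C:9]1=[CH:3][CH2:6][O:2][C@H:8](C2CC2)[CH2:1]1`, a formyl group sits on C9, an inner carbon of the diene and the direct neighbour of the terminal methylene carbon C1, and a cyclopropyl ring sits on C8, the carbonyl carbon of the second molecule. As drawn, from left to right, this step is a hetero-Diels-Alder reaction of a diene with a heterodienophile.

The diene `[CH2:6]=[CH:3][C:9](=[CH2:1])C=O` is a four-carbon chain, C1, C9, C3, C6, with the double bonds C1-C9 and C3-C6 joined by the single bond C9-C3. C1 and C6 each bear two hydrogens, and C3 bears one. The formyl group is the only substituent on the chain, and its carbonyl takes no part in the bond changes. The partner `[O:2]=[CH:8]C1CC1` is cyclopropanecarbaldehyde: its carbon-oxygen double bond C8-O2 is the reacting unit, with one hydrogen and the three-membered ring on C8. That three-membered ring stays intact from reactant to product.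

Two bonds form in the step: C1-C8 joins one diene terminus to the carbonyl carbon, and C6-O2 joins the other terminus to the carbonyl oxygen. C1-C9 and C3-C6 each drop to a single bond, C8-O2 drops to a single bond, and C9-C3 rises to a double bond. The product `O=C[C:9]1=[CH:3][CH2:6][O:2][C@H:8](C2CC2)[CH2:1]1` holds a new six-membered ring with one oxygen in it, closed by those two new bonds. O2 is now an ether oxygen between C6 and C8, C8 is a stereocentre bearing the cyclopropyl ring and one hydrogen, and the formyl group stands on C9, an alkene carbon of the ring.

Barriers from the separated molecules, in electronic energy, in the gas phase, on geometries optimised at B3LYP-D3(BJ)/def2-SVP. At B3LYP-D3(BJ)/def2-SVP this step's barrier is 21.9 kcal/mol, at B3LYP-D3(BJ)/def2-TZVP 25.1 kcal/mol: a move by +3.2 kcal/mol. Over 638 steps of the class, computed alike, that change has a median of +3.9 kcal/mol; its middle eight tenths run from +3.0 kcal/mol to +4.9 kcal/mol: this step lies inside that span. For a next step of this class computed alike: add the class's median to the barrier at B3LYP-D3(BJ)/def2-SVP and allow for 1.0 kcal/mol: so near the sum came to the barrier at B3LYP-D3(BJ)/def2-TZVP in eight of ten or more of these steps. This step's own sum, 25.8 kcal/mol, misses its barrier at B3LYP-D3(BJ)/def2-TZVP by 0.7 kcal/mol: within the allowance.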